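Which bonds change in `CC(=O)OC[C:7]#[N+:4][CH-:1]/[CH:5]=[CH:8]/C>>CC(=O)OC[C:7]1=[N:4][CH:1]=[CH:5][C@@H:8]1C`, and how high is the barrier of this step?

As drawn, from left to right, this step is a 1,5-electrocyclisation of a C-vinyl nitrile ylide.

C7-C8 has to form, and no bond breaks as drawn. C1-C5 rises to a double bond, and C5-C8 drops to a single bond. The carbon-nitrogen triple bond of the reactant becomes a carbon-nitrogen double bond. The reactant is an open chain. C7 carries a methylene group that is bonded to the oxygen of an acetate ester, and C7 is triple-bonded to N4, which bears a formal positive charge. C1 is bonded to N4 and bears one hydrogen and the formal negative charge. C1 is also joined to C5, which is double-bonded to C8. C8 carries one hydrogen and a methyl group, and that methyl group is drawn trans to C1 across the double bond. The product is a neutral five-membered ring of four carbon atoms and one nitrogen atom. In it, C8 is a saturated stereocentre, and C7 keeps the acetate-bearing methylene group.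

Measured from the reactant at its lowest located minimum, the two barriers share one level, B3LYP-D3(BJ)/def2-SVP in the gas phase, which also gave geometries and harmonic frequencies; in this class one molecule passes through the saddle point. Vibrations keep half a quantum each even at absolute zero: the zero-point energy; its change on the way to the saddle point goes into the barrier. This step's correction, -0.3 kcal/mol, is the barrier with zero-point energy, 12.8 kcal/mol, less the electronic barrier, 13.1 kcal/mol. Counted over 145 of the class's steps, the correction has a median of -0.4 kcal/mol; the middle four fifths reach from -0.6 kcal/mol to -0.2 kcal/mol; the step told here lies inside that range. A margin of 0.2 kcal/mol around the electronic barrier less 0.4 kcal/mol took in at least four in five of these steps: keep it for a further step. Here: 13.1 kcal/mol less 0.4 kcal/mol leaves 12.7 kcal/mol, against 12.8 kcal/mol computed: 0.1 kcal/mol apart, inside the margin.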